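I start with the drawing: `C/[C:9](=[N:5]\c1ccc(Cl)cc1)[O:4][c:1]1ccccc1>>C[C:9]([N:5](c1ccc(Cl)cc1)[c:1]1ccccc1)=[O:4]`. C9 carries a methyl group. It is double-bonded to N5 and single-bonded to O4. N5 carries a para-chlorophenyl ring. O4 carries a plain phenyl ring, joined through C1. On the right side C1 sits on N5, and O4 has only C9 left as a neighbour. The nitrogen now bears both aryl rings, and C9 keeps its methyl group. So C1-N5 forms and C1-O4 breaks. O4-C9 rises to a double bond and C9-N5 drops to a single bond.

The step drawn here, read from left to right, is a Chapman rearrangement.

What should the climb look like from the structures alone? The forecaster pictured N5 attacking C1 as a nucleophile, with O4 leaving. It reasoned that the migrating phenyl ring would give little help with the negative charge building there. It thought that the chlorine on the other ring would temper N5 only modestly. It expected the lost C1-O4 bond to cost conjugation within the imidate. The forecaster judged that the step would need a hard climb, and that the developing carbonyl would ease it a bit. For the far end, the forecaster reasoned that a carbonyl and an amide would be worth more than an imine and an aryl ether. It expected a clearly downhill step.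

Now I need a zero and a level. Barriers are counted from the reactant at its lowest located minimum; unless something else is named they are given in electronic energy, in the gas phase, at ωB97M-V/def2-TZVP//B3LYP-D3(BJ)/def2-SVP.

So how high is the saddle point? The calculation reaches a barrier in electronic energy above the reactant at its lowest located minimum at ωB97M-V/def2-TZVP//B3LYP-D3(BJ)/def2-SVP in the gas phase that comes to 43.3 kcal/mol. The blind forecast of 39.0 kcal/mol for the barrier in electronic energy above the reactant at its lowest located minimum at ωB97M-V/def2-TZVP//B3LYP-D3(BJ)/def2-SVP in the gas phase was 4.3 kcal/mol too low.

Next, the zero. The minimum at the reactant end of the path is a second place to count from. From there the calculation has a barrier in electronic energy above the minimum at the reactant end of the path at ωB97M-V/def2-TZVP//B3LYP-D3(BJ)/def2-SVP in the gas phase that comes to 43.4 kcal/mol.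

Now I hold the geometries fixed and change only the level. On the geometries optimised at B3LYP-D3(BJ)/def2-SVP, the saddle point's and those of the minima on both sides, the barrier in electronic energy above the reactant at its lowest located minimum in the gas phase comes to 42.0 kcal/mol at B3LYP-D3(BJ)/def2-SVP, 42.8 kcal/mol at B3LYP/6-31G(d), 43.0 kcal/mol at ωB97X-D/6-311+G(d,p) and 43.3 kcal/mol at ωB97M-V/def2-TZVP. I take the two shifts one at a time. Set against B3LYP-D3(BJ)/def2-SVP, B3LYP/6-31G(d)//B3LYP-D3(BJ)/def2-SVP moves the barrier, counted from the reactant at its lowest located minimum, by 0.8 kcal/mol, which counts as about the same, both in electronic energy in the gas phase. Set against B3LYP-D3(BJ)/def2-SVP, ωB97X-D/6-311+G(d,p)//B3LYP-D3(BJ)/def2-SVP moves the barrier, counted from the reactant at its lowest located minimum, by 0.9 kcal/mol, which counts as about the same, both in electronic energy in the gas phase.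

Where does the step lead? I get a -14.8 kcal/mol reaction energy in electronic energy between the separate, relaxed molecules of the two sides at ωB97M-V/def2-TZVP//B3LYP-D3(BJ)/def2-SVP in the gas phase. The blind forecast of -17.0 kcal/mol for the reaction energy in electronic energy between the separate, relaxed molecules of the two sides at ωB97M-V/def2-TZVP//B3LYP-D3(BJ)/def2-SVP in the gas phase was 2.2 kcal/mol too low. I also get a -14.3 kcal/mol reaction energy in electronic energy between the minima at the two ends of the path at ωB97M-V/def2-TZVP//B3LYP-D3(BJ)/def2-SVP in the gas phase. I note a -15.5 kcal/mol reaction energy in electronic energy between the minima at the two ends of the path at B3LYP-D3(BJ)/def2-SVP in the gas phase.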